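`C[S@@H+:2][Si-:9](C1CC1)C1CC1`

Which bonds have to be made and broken, and between which atoms? You read Si9-H2 and S2-H2 off the reaction as drawn: `C[S@@H+:2][Si-:9](C1CC1)C1CC1>>C[S:2][SiH:9](C1CC1)C1CC1`.

The step drawn here, read from left to right, is a shift of a hydrogen from sulfur to silicon in the Lewis adduct of a silylene with a single thiol molecule, the second half of the insertion into the S-H bond, computed in the gas phase.

What stands on the left? The reactant `C[SH+:2][Si-:9](C1CC1)C1CC1` is one molecule with two formal charges, plus on S2 and minus on Si9. S2 carries H2 and a methyl group, and Si9 carries two cyclopropyl groups, each a three-membered ring. That gives S2 three drawn bonds and Si9 three as well.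

And on the right? The product `C[S:2][SiH:9](C1CC1)C1CC1` is one neutral molecule. Both formal charges are gone. What is new there? Si9-H2 forms, and H2 is now a substituent of silicon. What is gone? S2-H2 breaks. Count the drawn bonds again: Si9 has four and S2 has two.

Throughout this class one molecule becomes another; everything here is at B3LYP-D3(BJ)/def2-SVP in the gas phase, the geometries and harmonic frequencies too; the two reaction energies told here are taken between the reactant and the product, each at its lowest located minimum, as the product side's energy less the reactant side's.

In electronic energy the reaction energy is -49.0 kcal/mol, with zero-point energy -48.3 kcal/mol: this step's correction comes to +0.7 kcal/mol.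

Every vibration keeps some energy even at absolute zero, its zero-point energy, and the correction is the change of that energy; no molecule is gained or lost here, so the correction reflects stiffer or softer vibrations, not more or fewer of them.

Taking every class together, over 17,607 computed steps in which one molecule becomes another, none larger than 26 non-hydrogen atoms, 0.0 kcal/mol is the median correction, and from -0.9 kcal/mol to +1.9 kcal/mol lie four in five; without a class to go by, the rule by the count of molecules gives the estimate: the electronic reaction energy itself, with a margin of 1.9 kcal/mol.

Counting this class alone, 141 steps give a median correction of +0.8 kcal/mol, four in five between +0.7 kcal/mol and +1.0 kcal/mol; the step told here stands at the lower end of that range.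

For a further step of the class: add 0.8 kcal/mol to its electronic reaction energy to obtain the one with zero-point energy; margin 0.2 kcal/mol (how far that range reaches from its median: at least four in five of the counted steps stay within that margin); such a margin covers the correction alone and says nothing of how accurate either reaction energy is.

Here the rule by the count of molecules leaves -49.0 kcal/mol as it stands, and the calculation gives -48.3 kcal/mol: a gap of 0.7 kcal/mol, inside that rule's margin of 1.9 kcal/mol.

With the class known, -49.0 kcal/mol plus 0.8 kcal/mol comes to -48.2 kcal/mol, which leaves 0.1 kcal/mol to the computed -48.3 kcal/mol, inside the class's margin of 0.2 kcal/mol; of the two the class's rule lands nearer.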